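Look at the two structures with me, and begin where the forecaster began. The forecaster thought at once of a hydrogen that would hop between neighbouring carbons while a proton would cross between the two oxygens. Here is the reactant, `C#C[C:5](=[O:7])[CH2:6][OH:1]`, and here is the product, `C#C[C@H:5]([OH:7])[CH:6]=[O:1]`. Read off what has to happen. H6 leaves C6, so C6-H6 breaks, and it lands on the carbonyl carbon, so C5-H6 forms. H1 leaves the hydroxyl oxygen, so O1-H1 breaks, and O7-H1 forms. O1-C6 rises to a double bond, and C5-O7 drops to a single bond. The ethynyl group stays on C5 throughout.

What did the forecaster make of that? The forecaster pictured both transfers in one motion, with H6 as a bridge between C5 and C6. It reasoned that nothing would help the shift along, since there is no catalyst and no surrounding medium. The forecaster argued that an unassisted shift of this kind should be costly, and it guessed its barrier accordingly. On the geometry, the forecaster reasoned that the two carbon ends would be alike in character, since one would become a carbonyl carbon while the other would cease to be one. The forecaster concluded that H6 should sit about midway between them, with the forming bond expected to be slightly the shorter of the two. It expected a central transition state.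

Now to the calculation, and geometry comes before energy. At the saddle point the reacting atoms form a ring of six atoms. Where does H6 sit in it? Take the bond it is leaving: the optimised structure has a C6-H6 distance of 1.11 Å at the reactant end of the path, and then a C6-H6 distance of 1.30 Å at the transition state. The forecast of 1.38 Å for C6-H6 was 0.08 Å too long, which counts as a hit. And the bond it is making? The same structure shows a C5-H6 distance of 1.57 Å, against a C5-H6 distance of 1.11 Å at the product end of the path. On this second carbon contact, the blind forecast of 1.33 Å for C5-H6 at the transition state was 0.24 Å too short.

What about the proton? For H1 the saddle point has an O1-H1 distance of 1.63 Å and an O7-H1 distance of 1.04 Å.

Lengths are one measure; you also want to know how far each bond has come. A word on terms: bond orders are Wiberg bond orders in the IAO basis and charges are IAO charges. For the hydrogen on carbon, C6-H6 stands at 45% of its change in bond order at the transition state, and C5-H6 stands at 32% of its change in bond order. For the proton, O1-H1 stands at 82% of its change in bond order, and O7-H1 stands at 80% of its change in bond order. As for the sequence of events, along the path O1-H1 and O7-H1 change together, and along the path C6-H6 lags behind O1-H1. Which motion carries the molecule over the top? The saddle point has a single imaginary frequency of 897i cm-1, and of the stretching of the four forming and breaking bonds in the imaginary mode, C5-H6 makes up 54%. Now put the four bonds on one scale: the four forming and breaking bonds have made 60% of their change in bond order on average at the transition state. Regarding the place of the saddle point on the path, the blind forecast that the transition state would be central holds: the saddle point is central.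

That leaves the height of the climb. You need the convention once: barriers are counted from the minimum at the reactant end of the path; unless something else is named they are given in electronic energy, in the gas phase, at B3LYP-D3(BJ)/def2-SVP. How high is it, then? The calculation finds a 42.8 kcal/mol barrier in electronic energy above the minimum at the reactant end of the path at B3LYP-D3(BJ)/def2-SVP in the gas phase. The blind forecast of 52.0 kcal/mol for the barrier in electronic energy above the minimum at the reactant end of the path at B3LYP-D3(BJ)/def2-SVP in the gas phase was 9.2 kcal/mol too high.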